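I start with the drawing: `N#Cc1ccc(-c2cc[c:2]([N+:5]#[C-:6])cc2)cc1>>N#Cc1ccc(-c2cc[c:2]([C:6]#[N:5])cc2)cc1`. C2 is a ring carbon, and it carries the isocyano group through N5. N5 is bonded to C6, and C6 is the terminal atom of that group. N5 is drawn with a plus sign and C6 with a minus sign. The ring of C2 is linked, para to C2, to a second ring. That second ring carries a cyano group, para to the link.

The step drawn here, read from left to right, is a rearrangement of an isocyanide to a nitrile.

What has to happen at C2? C2-C6 forms. C2-N5 breaks. N5 and C6 stay bonded to each other. Nothing else in the drawing has to change: the cyano group stays on the second ring, and the link between the rings stays too.

I fix my terms now: the charges are IAO charges and the bond orders are of Wiberg's kind, in the IAO basis, at B3LYP-D3(BJ)/def2-SVP.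

What would the transition state look like from the structures alone? The forecaster pictured C2 bridging N5 and C6 at the saddle point. It expected C2-N5 to be stretched and C2-C6 to be still long there. It judged that C2-N5 would be further along than C2-C6. For the height, the forecaster reasoned that the ring at C2 could spread the positive charge developing during the shift. It argued that the distant cyano group should raise the barrier slightly, and that this effect should be small through two rings.

Now the saddle point itself. The calculation has C2-C6 at 1.63 Å and C2-N5 at 1.78 Å at the transition state. The forecast of 1.85 Å for C2-C6 is 0.22 Å longer than the calculated value. The forecast of 1.75 Å for C2-N5 is 0.03 Å shorter than the calculated value and counts as a hit.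

I need the ends of the path as well. The optimised structures have C2-N5 measuring 1.38 Å at the reactant end of the path and C2-C6 measuring 1.43 Å at the product end of the path.

How far has each bond come? The saddle point carries a C2-C6 bond order of 0.69 at the transition state and a C2-N5 bond order of 0.45. C2-C6 has covered 62% of the way to its product bond order, and C2-N5 has covered 59% of the way to its product bond order. The blind forecast that C2-N5 would be further along than C2-C6 at the transition state stays open: the calculation does not settle it. On average the two forming and breaking bonds stand at 61% of their change in bond order at the transition state.

Where does that put the saddle point between the two ends? The saddle point is late. And the shape of the path? The path runs in one stage.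

Next I turn to energies, and I settle the convention: barriers are counted from the reactant at its lowest located minimum; unless something else is named they are given in enthalpy, in the gas phase, at ωB97M-V/def2-TZVP//B3LYP-D3(BJ)/def2-SVP.

How high is the climb? The calculation arrives at a 35.4 kcal/mol barrier in enthalpy above the reactant at its lowest located minimum at ωB97M-V/def2-TZVP//B3LYP-D3(BJ)/def2-SVP in the gas phase. The blind forecast of 35.0 kcal/mol for the barrier in enthalpy above the reactant at its lowest located minimum at ωB97M-V/def2-TZVP//B3LYP-D3(BJ)/def2-SVP in the gas phase lies 0.4 kcal/mol under the calculated value and counts as a hit.

Where does the step end? It ends at a reaction energy of -19.3 kcal/mol in enthalpy between the separate, relaxed molecules of the two sides at ωB97M-V/def2-TZVP//B3LYP-D3(BJ)/def2-SVP in the gas phase.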